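In `c1ccc(-[c:1]2nc[cH:4][n:5][n:6]2)cc1`, a six-membered ring with three nitrogen atoms, a phenyl group sits on C1 and a hydrogen atom on C4. C1 has N6 on one side and an unlabelled ring nitrogen on the other. C4 has N5 on one side and an unlabelled ring carbon, which bears hydrogen, on the other. N5 and N6 are bonded to each other and carry no substituent, and they form one of the two links that connect C1 with C4 around the ring. In `[CH:9]#[C:8]Br`, C8 bears a bromine atom and C9 bears a hydrogen atom, and a triple bond joins these two carbons. The reaction is drawn as `c1ccc(-[c:1]2nc[cH:4][n:5][n:6]2)cc1.Br[C:8]#[CH:9]>>Br[c:8]1[cH:4]cn[c:1](-c2ccccc2)[cH:9]1.[N:5]#[N:6]`. As drawn, from left to right, this step is a Diels-Alder reaction of a triazine or pyridazine with an alkyne in which dinitrogen leaves in the same kinetic step. From the saddle point the path followed at this level leads down to the aromatic ring and dinitrogen and passes the bicyclic adduct's geometry without stopping at a minimum. Between the two molecules, C1-C9 and C4-C8 form. The phenyl-bearing carbon of the triazine is thereby joined to the hydrogen-bearing carbon of the alkyne, and the other ring carbon to the bromine-bearing one. Within the triazine, C1-N6 and N5-C4 break. N5-N6 rises to a triple bond in `N#N`. C8-C9, drawn triple in the alkyne, becomes a ring bond of `Br[c:8]1[cH:4]cn[c:1](-c2ccccc2)[cH:9]1`, a pyridine. In this new ring, C9, with its hydrogen atom, stands between C1, with the phenyl group, and C8, with the bromine atom, and C1 is bonded to the ring nitrogen. One level throughout, B3LYP-D3(BJ)/def2-SVP, geometries and harmonic frequencies included; 298.15 K, ideal gases at 1 atm each; in this class two molecules meet at the saddle point; each barrier is taken from the separated molecules. The Gibbs free energy of activation is the electronic barrier plus the changes in zero-point energy and thermal enthalpy, plus the entropy term, which is minus the temperature times the change in entropy. A correction of +12.0 kcal/mol leads from this step's barrier of 20.8 kcal/mol in electronic energy to 32.8 kcal/mol in free energy. Taken alone the entropy term amounts to +12.3 kcal/mol; joining two freely moving molecules into one unit at the saddle point trades translation and rotation for vibration. 40 steps counted for the class: a median correction of +13.8 kcal/mol, four in five between +12.2 kcal/mol and +14.7 kcal/mol; this step's correction lies under that range. On a further step of the class add 13.8 kcal/mol to the electronic barrier and keep a margin of 1.6 kcal/mol: that held in at least four of five counted steps. 20.8 kcal/mol plus 13.8 kcal/mol makes 34.6 kcal/mol; computed: 32.8 kcal/mol; the gap, 1.8 kcal/mol, lies outside the margin.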